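How high is the barrier when this formate ester splits, and how far have the bonds moved at the top?

Let us take it slowly. Begin with what the forecaster could see: the structures, the bonds that change, the level and the medium. It could see no number of the calculation. Here is the step as drawn: `N#Cc1ccc([C@H:8]([CH3:7])[O:9][CH:4]=[O:2])cc1>>N#Cc1ccc([CH:8]=[CH2:7])cc1.[O:9]=[CH:4][OH:2]`. As drawn, from left to right, this step is an ester pyrolysis (syn elimination of an acid from a carboxylic or carbonic ester).

Read the labels with care. C8 carries the aryl ring, the methyl carbon C7 and O9. O9 is joined to C4, and C4 bears the carbonyl oxygen O2. The cyano group stands para to C8 on the ring. H7 sits on C7 in the reactant and on O2 in the acid, so H7-C7 breaks and H7-O2 forms. C8-O9 breaks as well. C7-C8 rises to a double bond, O9-C4 rises to a double bond, and C4-O2 drops to a single bond. At the transition state the reacting atoms form a ring of six atoms: H7, C7, C8, O9, C4 and O2.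

From the structures alone, the forecaster reasoned that positive charge would develop on C8 as C8-O9 stretched. It expected the aryl ring to stabilise that charge and to bring the barrier beneath that of a simple alkyl formate. It thought the para cyano group would partly offset that help. The forecaster reasoned that the typical size of such thermal eliminations would give its figure for the barrier. The forecaster expected H7 to sit nearly midway between C7 and O2. It reasoned that a bond to oxygen would be intrinsically shorter and that H7 would lie slightly nearer O2. It argued that the breaking and forming events would each stand about halfway. It concluded that the transition state would be central.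

Now to the calculation. The path has a single stage. On the carbon side of the transfer, the path starts from an H7-C7 distance of 1.10 Å at the reactant end of the path and reaches an H7-C7 distance of 1.26 Å at the transition state. The forecast of 1.33 Å for H7-C7 was 0.07 Å too long, which counts as a hit. On the oxygen side, the path passes through an H7-O2 distance of 1.39 Å and ends with an H7-O2 distance of 0.98 Å at the product end of the path. The blind forecast of 1.28 Å for H7-O2 at the transition state was 0.11 Å too short. The guess that H7 would lie slightly nearer O2 does not hold: at the transition state it lies nearer C7.

The carbon-oxygen bond that breaks starts from a C8-O9 distance of 1.46 Å at the reactant end of the path and reaches a C8-O9 distance of 2.15 Å at the transition state. The four atoms H7, C7, C8 and O9 give an angle H7-C7-C8-O9 of 8° at the transition state.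

How far have the bonds come? By bond order is meant the Wiberg bond order in the IAO basis, by charge the IAO charge, at B3LYP-D3(BJ)/def2-SVP. The optimised saddle point has a bond order of 0.53 for H7-C7 at the transition state, a bond order of 0.30 for H7-O2 and a bond order of 0.27 for C8-O9. Among the heavy atoms of the ring stand a bond order of 1.31 for C7-C8, a bond order of 1.49 for O9-C4 and a bond order of 1.46 for C4-O2. C8-O9 has covered 69% of the way to its product bond order, and H7-C7 has covered 45% of the way to its product bond order. H7-O2 has covered 38% of the way to its product bond order. On average the three forming and breaking bonds stand at 51% of their change in bond order. The blind forecast that the transition state would be central holds: the transition state is central.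

Last comes the height of the climb. Energies are given in free energy (harmonic, 1 M) at M06-2X/def2-TZVP//B3LYP-D3(BJ)/def2-SVP in the gas phase, unless something else is named, and a barrier is counted from the minimum at the reactant end of the path. The step as a whole comes with a reaction energy of 5.4 kcal/mol in free energy (harmonic, 1 M) between the minima at the two ends of the path at M06-2X/def2-TZVP//B3LYP-D3(BJ)/def2-SVP in the gas phase. On the geometries optimised at B3LYP-D3(BJ)/def2-SVP, the saddle point's and those of the minima on both sides, the barrier in free energy (harmonic, 1 M) above the minimum at the reactant end of the path in the gas phase comes to 36.7 kcal/mol at B3LYP-D3(BJ)/def2-SVP, 38.1 kcal/mol at B3LYP/6-31G(d), 38.2 kcal/mol at PBE0-D3(BJ)/def2-TZVP, 43.3 kcal/mol at ωB97X-D/def2-SVP and 45.5 kcal/mol at M06-2X/def2-TZVP. The blind forecast of 39.0 kcal/mol for the barrier in free energy (harmonic, 1 M) above the minimum at the reactant end of the path at M06-2X/def2-TZVP//B3LYP-D3(BJ)/def2-SVP in the gas phase was 6.5 kcal/mol too low.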